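Which groups sit on the reacting atoms? The reaction as drawn is `C1CC([C:6](=[O:1])[SiH3:2])C1>>C1CC([C:6][O:1][SiH3:2])C1`. In the reactant, `C1CC([C:6](=[O:1])[SiH3:2])C1`, C6 is a carbonyl carbon: it carries O1 through a double bond, Si2 through a single bond, and a cyclobutane ring through a single bond to one ring carbon.

The step drawn here, read from left to right, is a 1,2-shift of silicon from carbon to oxygen in an acylsilane.

What else do the labelled atoms carry? Si2 bears three hydrogens, and these stay on it in both structures. O1 has C6 as its one partner in the reactant. C6 bears no hydrogen on either side of the arrow. Both structures are neutral as drawn, with no formal charge on any atom, and the two are isomers.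

What of the ring? The cyclobutane is a four-membered ring of carbon atoms joined by single bonds, and it is drawn alike on both sides. The ring carbon that holds the carbonyl group has one hydrogen, and the other three ring carbons are methylene groups.

Which bonds change? Si2-O1 forms. Si2-C6 breaks. C6-O1 drops to a single bond. Each side of the arrow gives Si2 one bond to a heavy atom: C6 on the left, O1 on the right.

What is new in the product, `C1CC([C:6][O:1][SiH3:2])C1`? O1 now bears two single bonds, one to Si2 and one to C6, and is the oxygen of a silyloxy group. C6 now bears two single bonds, one to O1 and one to the ring carbon, and is drawn as a divalent carbon.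

On geometries from B3LYP-D3(BJ)/def2-SVP throughout: electronic energies in the gas phase, with barriers from the reactant at its lowest located minimum.

The barrier of this step: 36.0 kcal/mol at B3LYP/def2-SVP; 37.0 kcal/mol at B3LYP-D3(BJ)/def2-SVP; the move, +1.0 kcal/mol.

For that change the class's median is +1.4 kcal/mol over 77 steps computed alike; eight of ten lie between +0.6 kcal/mol and +2.1 kcal/mol; this step lies inside that span.

Add the class's median to a barrier at B3LYP/def2-SVP: in eight of ten or more of these steps the sum lay within 0.8 kcal/mol of the barrier at B3LYP-D3(BJ)/def2-SVP; on a next step of the class allow for as much.

This step's own sum, 37.4 kcal/mol, misses its barrier at B3LYP-D3(BJ)/def2-SVP by 0.4 kcal/mol: within the allowance; without the median added the miss is 1.0 kcal/mol; this step is one of the 77 steps counted.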